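`FC(F)(F)[C:2]#[N+:1][O-:5].C/[CH:8]=[N:7]/c1ccccc1>>C[C@@H:8]1[O:5][N:1]=[C:2](C(F)(F)F)[N:7]1c1ccccc1`

`C[C:2]#[N+:1][O-:5].C/[CH:8]=[N:7]/c1ccccc1>>C[C:2]1=[N:1][O:5][C@H:8](C)[N:7]1c1ccccc1`

As drawn, from left to right, either reaction is a 1,3-dipolar cycloaddition of a nitrile oxide to an imine.

The trifluoromethyl member and the methyl member start from the same imine. In that imine, N7 is double-bonded to C8; N7 carries a phenyl ring, and C8 carries a hydrogen and a methyl group. The other partner in each is a nitrile oxide, a three-atom chain of C2, N1 and O5: C2 is triple-bonded to N1, N1 carries a positive charge and O5 a negative one.

The two ends of that chain add across the imine in both members. Two new bonds form: C2-N7 and O5-C8. No link between atoms is lost as drawn. C2-N1 goes from a triple bond to a double bond, and N7-C8 drops to a single bond.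

The one group that differs sits on C2, an atom that takes on a new bond. The trifluoromethyl member has a trifluoromethyl group there, and the methyl member has a methyl group.

Each product is a neutral five-membered ring that runs O5, N1, C2, N7, C8 and back to O5, with a double bond between N1 and C2. The group on C2 stays on that ring carbon, the phenyl ring stays on N7, and C8, now a stereocentre, holds its methyl group and its hydrogen.

Each structure is optimised at B3LYP-D3(BJ)/def2-SVP, and the harmonic frequencies are computed on it at the same level; for either member a barrier is the height above the separated molecules; which barrier is the lower is said only for gaps over 1.0 kcal/mol; every barrier below is computed at B3LYP-D3(BJ)/def2-SVP in the gas phase; the free energies are for 298.15 K, each molecule taken as an ideal gas at 1 atm; from two separated molecules a barrier in free energy also counts the free motion that is lost when the two move as one at the saddle point, which the electronic energy leaves out.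

In electronic energy one finds a barrier of 2.0 kcal/mol for the trifluoromethyl member and of 5.5 kcal/mol for the methyl member: the two lie 3.5 kcal/mol apart, and the trifluoromethyl member has the lower barrier.

The trifluoromethyl member's barrier stands at 16.3 kcal/mol and the methyl member's at 18.7 kcal/mol in free energy; the trifluoromethyl member's is the lower by 2.4 kcal/mol.

From electronic energy to free energy the trifluoromethyl member's barrier moves by +14.3 kcal/mol and the methyl member's by +13.2 kcal/mol; taken as the methyl member's barrier less the trifluoromethyl member's, the gap is +3.5 kcal/mol in electronic energy and +2.4 kcal/mol in free energy, a move of 1.1 kcal/mol.

With 70 pairs of 61 reactions of this class counted, the sizes of the moves have these medians: 13.1 kcal/mol for a barrier, 0.8 kcal/mol for a gap; for eight of ten gaps the move is 1.5 kcal/mol or less; among the 59 pairs with a called gap in electronic energy the order is the same in free energy for 46, the other way round for none and too close to call for 13; this pair is one of those counted.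

When a further pair of the class is taken up, carry the gap over from electronic energy to free energy unchanged and allow 1.5 kcal/mol, which covers eight cases of ten; the barriers themselves move at least twice as far: 13.1 kcal/mol in the median against 0.8 kcal/mol; none of these numbers says how accurate the harmonic treatment is.

For this pair the gap's move is 1.1 kcal/mol: within the 1.5 kcal/mol that covers eight cases of ten; the trifluoromethyl member has the lower barrier in electronic energy and in free energy alike: the order holds.

How often such an estimate holds was counted on some computed cases of the class; for further cases it may hold less often.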